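The bonds to be made and broken stand in `[H]/N=[C:2](\C)[NH:8][C:3](=O)[CH:7]=C>>[H]/N=[C:2](\C)[CH:7]=C.O=[C:3]=[NH:8]`: C2-C7 forms, while C3-C7 and N8-C2 break. A carbon-carbon bond forms, a carbon-carbon bond breaks, a carbon-nitrogen bond breaks and a carbon-nitrogen single bond becomes a double bond: this pattern the step shares with the other members of its class, steps that start from one molecule, all from two public data sets, all recomputed at one level. Membership goes by the changing bonds and by which of them share an atom, not by what else the molecule bears; the largest member has 10 non-hydrogen atoms.

The reactant is one open-chain molecule in which N8, bearing one hydrogen, links C2 and C3. C2 bears a methyl group and a doubly bonded imine nitrogen that carries one hydrogen. C3 is a carbonyl carbon, and its third neighbour is C7. C7 bears one hydrogen and is doubly bonded to a methylene end. C2 and C7 are not bonded in the reactant: N8 and C3 stand between them. At the saddle point the reacting atoms C2, N8, C3 and C7 form a ring of four atoms. N8-C3 rises to a double bond. The step gives two molecules. One is a chain in which the new C2-C7 bond joins the imine carbon directly to the carbon of the vinyl group, with C7 in the place of N8 on C2 and C2 in the place of C3 on C7. The other is isocyanic acid, where C3 bears N8 and the oxygen, each by a double bond, and N8 bears C3 and one hydrogen.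

The two barriers are taken from the minimum at the reactant end of the path; one level serves throughout, B3LYP-D3(BJ)/def2-SVP in the gas phase, for geometries and harmonic frequencies too; in this class one molecule passes through the saddle point. The energy that vibrations keep at absolute zero, the zero-point energy, differs between starting point and saddle point: that difference is added to the electronic barrier. This step's barrier goes from 86.5 kcal/mol in electronic energy to 82.7 kcal/mol with zero-point energy: by -3.8 kcal/mol. Four in five of 151 counted steps of the class show a correction from -4.2 kcal/mol to -2.4 kcal/mol, median -3.2 kcal/mol; this step's correction lies inside that range. With 3.2 kcal/mol taken off, the electronic barrier met the barrier with zero-point energy within 1.0 kcal/mol in at least four of five counted steps; the same serves for a further step of the class. Checked on this step itself: 83.3 kcal/mol from the rule, 82.7 kcal/mol from the calculation, a distance of 0.6 kcal/mol, inside the margin.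

How often such an estimate holds was counted on some computed cases of the class; for further cases it may hold less often.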